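Groups first, read off the drawing: `FC(F)(F)[C:6]1=[C:9](Br)[C@@H:3]2CC[C@H:1]1[C:4]2=[O:5]>>[O+:5]#[C-:4].FC(F)(F)[C:6]1=[CH:1]CC[CH:3]=[C:9]1Br`. The step drawn here, read from left to right, is a cheletropic loss of carbon monoxide from a cyclic ketone to a diene. The ketone carbon C4, double-bonded to O5, is bonded to two ring carbons, C1 and C3, and each of those two carries one hydrogen. C1 is also bonded to C6, which bears the trifluoromethyl group; C3 is also bonded to C9, which bears the bromine. C6 and C9 share the drawn carbon-carbon double bond, and a chain of two methylene carbons links C1 to C3. That makes the reactant a bicyclic ketone with C1 and C3 as bridgeheads and three bridges between them: C4 alone, C6 with C9, and the two methylenes. C3-C4 and C1-C4 break, and C4 leaves with O5 as carbon monoxide. C4-O5 is drawn double in the ketone and triple in the carbon monoxide, with a formal minus charge on C4 and a formal plus charge on O5. The other product is a six-membered ring of C1, C3, C6, C9 and the two methylenes. In it, C3-C9 rises to a double bond, C6-C1 rises to a double bond, and C9-C6 drops to a single bond. Every barrier is taken from the reactant at its lowest located minimum; the barriers told here are electronic energies, all at B3LYP-D3(BJ)/def2-SVP; the structures are the gas-phase ones throughout, and a solvent model is laid on them in single-point calculations. This step has a barrier of 35.6 kcal/mol in a conductor-like polarizable continuum model of acetonitrile and one of 36.8 kcal/mol in the SMD (solvation model based on density) continuum model of acetonitrile: a change of +1.2 kcal/mol. Among the steps counted for the class, 453 in all, the same change of model shifts the barrier by +1.3 kcal/mol in the median, and by +1.0 kcal/mol to +2.1 kcal/mol in eight of ten; this step belongs to those counted and lies within that span. Should a further step of the class come up, the estimate of the barrier in the SMD model of acetonitrile is the value in the conductor-like model of acetonitrile plus 1.3 kcal/mol, the margin being 0.8 kcal/mol (so far does the span reach from its median); such a margin leaves each model's own error aside; with 0.8 kcal/mol of margin on 1.3 kcal/mol, eight cases of ten share the sign of the shift, while its size runs from +1.0 kcal/mol to +2.1 kcal/mol. On the present step 35.6 kcal/mol plus 1.3 kcal/mol comes out at 36.9 kcal/mol; the barrier computed in the SMD model of acetonitrile is 36.8 kcal/mol, so that 0.1 kcal/mol lies between the two, inside the margin; had nothing been added, 1.2 kcal/mol would lie between the two.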